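How high is the barrier for the step in which the alkyne `[CH:3]#[C:6]C` takes up a cyano group and a hydrogen atom from `N#[C:7][CH:4](O)[CH2:9]N`, and how far does that number differ from level to level?

In the alkyne, C6 carries the methyl group and C3 is the terminal carbon with its own hydrogen, and these two atoms share the triple bond. In the partner, C4 carries a hydroxyl group and the cyano group, bound through C7, while the neighbouring C9 carries the amino group and H9. The drawn products name the changes. C6-C7 forms and C3-H9 forms. C7-C4 breaks and H9-C9 breaks. C4-C9 rises to a double bond, and C6-C3 drops to a double bond. At the saddle point the reacting atoms form a ring of six atoms. That saddle point and the minima on both sides were optimised at B3LYP-D3(BJ)/def2-SVP, and every other level here is a single point on those geometries.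

What is the height of the barrier, and what does each single point give? Barriers are counted from the separated molecules; unless something else is named they are given in electronic energy, in the gas phase, at B3LYP-D3(BJ)/def2-SVP. For this step the calculation finds a barrier in electronic energy above the separated molecules at B3LYP-D3(BJ)/def2-SVP in the gas phase that comes to 49.8 kcal/mol. The first single point yields a barrier in electronic energy above the separated molecules at B3LYP/def2-SVP//B3LYP-D3(BJ)/def2-SVP in the gas phase that comes to 55.9 kcal/mol. The next one comes to a barrier in electronic energy above the separated molecules at M06-2X/def2-TZVP//B3LYP-D3(BJ)/def2-SVP in the gas phase that comes to 62.8 kcal/mol. The remaining one has a barrier in electronic energy above the separated molecules at ωB97M-V/def2-TZVP//B3LYP-D3(BJ)/def2-SVP in the gas phase that comes to 63.1 kcal/mol.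

What energy separates the two sides of the reaction? The optimised minima carry a -23.1 kcal/mol reaction energy in electronic energy between the separate, relaxed molecules of the two sides at B3LYP-D3(BJ)/def2-SVP in the gas phase. The first single point assigns the step a -23.2 kcal/mol reaction energy in electronic energy between the separate, relaxed molecules of the two sides at B3LYP/def2-SVP//B3LYP-D3(BJ)/def2-SVP in the gas phase. Next comes a -17.6 kcal/mol reaction energy in electronic energy between the separate, relaxed molecules of the two sides at M06-2X/def2-TZVP//B3LYP-D3(BJ)/def2-SVP in the gas phase. The remaining single point yields a -18.5 kcal/mol reaction energy in electronic energy between the separate, relaxed molecules of the two sides at ωB97M-V/def2-TZVP//B3LYP-D3(BJ)/def2-SVP in the gas phase.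

How large is each shift against the level of the geometry? In electronic energy in the gas phase, the change from B3LYP-D3(BJ)/def2-SVP to B3LYP/def2-SVP//B3LYP-D3(BJ)/def2-SVP raises the barrier, counted from the separated molecules, by 6.1 kcal/mol. For the next pair of levels, in electronic energy in the gas phase, the change from B3LYP-D3(BJ)/def2-SVP to M06-2X/def2-TZVP//B3LYP-D3(BJ)/def2-SVP raises the barrier, counted from the separated molecules, by 13.0 kcal/mol. For the remaining pair, in electronic energy in the gas phase, the change from B3LYP-D3(BJ)/def2-SVP to ωB97M-V/def2-TZVP//B3LYP-D3(BJ)/def2-SVP raises the barrier, counted from the separated molecules, by 13.3 kcal/mol.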